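Start with what sits on the reacting carbons. The diene `[CH2:9]=[CH:1]/[CH:2]=[CH:4]/F` carries a fluorine on one end, C4, while its other end, C9, is a plain methylene. The partner `O=C1C=CC(=O)[C:7](Br)=[CH:8]1` is a six-membered ring with two carbonyl groups; its reacting double bond C7-C8 has a bromine on C7 and a hydrogen on C8, and each of these two carbons stands next to a carbonyl carbon. Two bonds form, C9-C7 and C4-C8. C1-C2 rises to a double bond. C9-C1, C2-C4 and C7-C8 each drop to a single bond. The reacting atoms make a ring of six at the transition state, which is endo, and the product is `O=C1C=CC(=O)[C@]2(Br)CC=C[C@H](F)[C@H]12`, with bromine on a carbon that has no hydrogen left.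

The forecaster reasoned that the two carbonyl groups make the ring a strong acceptor, and it thought that bromine adds some further pull. It judged the fluorinated diene a weak donor, so it expected a barrier of middling height. The forecaster thought that building the fully substituted carbon at C7 would add to the cost. For the reaction energy, it expected the usual release from trading two pi bonds for two sigma bonds. The forecaster argued that this release should be trimmed by the lost conjugation of the ring's double bond with its carbonyls, and it assumed that fluorine would give up some stabilisation on leaving the alkene.

A convention comes before any energy: the level is ωB97M-V/def2-TZVP//B3LYP-D3(BJ)/def2-SVP in the gas phase and the energies are given in electronic energy, unless something else is named; a barrier is counted from the separated molecules. For the saddle point the calculation gives a 15.2 kcal/mol barrier in electronic energy above the separated molecules at ωB97M-V/def2-TZVP//B3LYP-D3(BJ)/def2-SVP in the gas phase. On the height of the climb, the blind forecast of 18.0 kcal/mol for the barrier in electronic energy above the separated molecules at ωB97M-V/def2-TZVP//B3LYP-D3(BJ)/def2-SVP in the gas phase came out 2.8 kcal/mol too high. Product against starting materials comes out as a reaction energy of -46.4 kcal/mol in electronic energy between the separate, relaxed molecules of the two sides at ωB97M-V/def2-TZVP//B3LYP-D3(BJ)/def2-SVP in the gas phase. The blind forecast of -28.0 kcal/mol for the reaction energy in electronic energy between the separate, relaxed molecules of the two sides at ωB97M-V/def2-TZVP//B3LYP-D3(BJ)/def2-SVP in the gas phase came out 18.4 kcal/mol too high.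

The same saddle point can be quoted in other kinds of energy. As for vibrations, going from electronic energy to electronic energy with zero-point energy at B3LYP-D3(BJ)/def2-SVP in the gas phase raises the barrier, counted from the separated molecules, by 1.6 kcal/mol. The enthalpy of activation is the heat content of the saddle point minus that of the starting molecules, thermal terms included. On that step, going from electronic energy to enthalpy at B3LYP-D3(BJ)/def2-SVP in the gas phase moves the barrier, counted from the separated molecules, by 0.8 kcal/mol, which counts as about the same. The free energy is next: going from electronic energy to free energy (harmonic, 1 atm) at B3LYP-D3(BJ)/def2-SVP in the gas phase raises the barrier, counted from the separated molecules, by 15.6 kcal/mol. With the soft vibrations handled differently and another standard state, the result is a 29.3 kcal/mol barrier in free energy (low modes after Grimme, 1 M) above the separated molecules at ωB97M-V/def2-TZVP//B3LYP-D3(BJ)/def2-SVP in the gas phase.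

Last, the method applied to fixed geometries: keeping the structures of the saddle point and of the minima on both sides as B3LYP-D3(BJ)/def2-SVP gave them, the barrier in electronic energy above the separated molecules in the gas phase is 8.6 kcal/mol at B3LYP-D3(BJ)/def2-SVP, 8.0 kcal/mol at B3LYP-D3(BJ)/6-31G(d), 14.8 kcal/mol at M06-2X/def2-TZVP, 17.8 kcal/mol at ωB97X-D/def2-TZVP and 15.2 kcal/mol at ωB97M-V/def2-TZVP.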